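At the reactant end of the path, with every bond still as drawn on the left, the molecule is `C[SiH2:8][CH2:1]/[CH:5]=[CH:9]/CC#N`. Si8 carries a methyl group and two hydrogens, and its remaining bond goes to C1, a methylene carbon. C1 is joined to C5, C5 is double-bonded to C9, and C9 carries a methylene group that ends in a cyano group. Three carbons in a row, C1, C5 and C9, are the stage for everything that happens here.

The whole step as drawn is `C[SiH2:8][CH2:1]/[CH:5]=[CH:9]/CC#N>>C[SiH2:8][C@@H:9](CC#N)[CH:5]=[CH2:1]`. On the right, Si8 is bonded to C9, and C5 and C1 make up a vinyl group on C9. Si8-C9 forms and Si8-C1 breaks. In the carbon chain, C1-C5 rises to a double bond and C5-C9 drops to a single bond. No hydrogen moves: C1 has two on both sides of the arrow, and C5 and C9 have one each. Si8 keeps its methyl group and both of its hydrogens, and the arm with the cyano group stays on C9. C5 stands in the middle of the chain and has no bond to silicon on either side. C9 carries four different groups on the right, so the product has a stereocentre there. The step drawn here, read from left to right, is a 1,3-silyl shift of an allylsilane.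

Silicon has to get from one end of the three-carbon chain to the other, and the figures for that journey need a footing. For the energies in this text, unless something else is named, an energy here is an electronic energy at B3LYP-D3(BJ)/def2-SVP in the gas phase, and a barrier is counted from the minimum at the reactant end of the path. Throughout, by bond order is meant the Wiberg bond order in the IAO basis. The path has a single stage.

Where does the transition state lie? The transition state comes at 52% of the stretch of the path in which the bonds change. And how far have the bond changes come there? Judged by how far the bond changes have come at the transition state, 51% on average (under 40% early, over 60% late), the transition state is central; the per cent of the stretch says where it lies on the way, which is another measure.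

Now look at the two bonds to silicon, Si8-C9 and Si8-C1, at the top of the climb. 51% into the stretch of the path in which the bonds change, the electronic energy at B3LYP-D3(BJ)/def2-SVP in the gas phase stands at 49.4 kcal/mol above the minimum at the reactant end of the path; Si8-C9 is 2.34 Å long (bond order 0.25), Si8-C1 is 2.34 Å long (0.26). How high is that climb? The calculation puts it at a 49.4 kcal/mol barrier in electronic energy above the minimum at the reactant end of the path at B3LYP-D3(BJ)/def2-SVP in the gas phase. Right beside it stands a 47.3 kcal/mol barrier in electronic energy above the minimum at the reactant end of the path at ωB97M-V/def2-TZVP//B3LYP-D3(BJ)/def2-SVP in the gas phase.

Next come Si8-C9 and Si8-C1 once more, on the product side of the top. 99% into the stretch of the path in which the bonds change, the electronic energy at B3LYP-D3(BJ)/def2-SVP in the gas phase stands at 23.1 kcal/mol above the minimum at the reactant end of the path; Si8-C9 is 1.96 Å long (bond order 0.78), Si8-C1 is 2.83 Å long (0.04). At 99% of that stretch the path is not yet at its end: the energy there lies 20.5 kcal/mol above the minimum at the product end of the path. For the whole step, the calculation has a reaction energy in electronic energy between the minima at the two ends of the path at B3LYP-D3(BJ)/def2-SVP in the gas phase that comes to 2.6 kcal/mol.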